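`c1coc([C:2]2=[CH:9][C@H:8]3O[C@@H:1]2[CH:6]=[CH:5]3)c1`

Two kinds of group stand on the carbons that react: a furan ring on C2, joined through the carbon next to its oxygen, and the bridging oxygen shared by C1 and C8: `c1coc([C:2]2=[CH:9][C@H:8]3O[C@@H:1]2[CH:6]=[CH:5]3)c1>>[CH:5]#[CH:6].c1coc(-[c:2]2[cH:1]o[cH:8][cH:9]2)c1`. The step drawn here, read from left to right, is a retro-Diels-Alder loss of an alkyne from a 7-oxanorbornadiene to a furan.

The reactant is a bicycle with three bridges between the bridgehead carbons C1 and C8, each of which bears one hydrogen. One bridge is the oxygen atom alone. The second is the pair C2 and C9, joined by a double bond as drawn, with C2 bonded to C1 and C9 bonded to C8; C9 bears one hydrogen. The third is the pair C5 and C6, also joined by a double bond as drawn, with C6 bonded to C1 and C5 bonded to C8; each of these two carbons bears one hydrogen. The drawn skeleton holds one six-membered carbocycle and two five-membered rings that share the oxygen atom. Two bonds break in this step, C1-C6 and C8-C5, and the list of changes holds no newly formed bond between separate atoms. C5-C6 rises to a triple bond and leaves as the alkyne, `C#C`, with one hydrogen on each carbon. In the remaining framework, C1-C2 and C9-C8 each rise to a double bond, while C2-C9 drops to a single bond. What is new in `c1coc(-[c:2]2[cH:9][cH:8]o[cH:1]2)c1` is a furan ring built from the bridging oxygen with C1, C2, C9 and C8, and C2 in that ring carries the furan ring it bore in the reactant.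

Geometries from B3LYP-D3(BJ)/def2-SVP; on them electronic energies in the gas phase, barriers from the reactant at its lowest located minimum. 37.9 kcal/mol at B3LYP-D3(BJ)/def2-SVP, 42.7 kcal/mol at ωB97M-V/def2-TZVP: this step's barrier moves by +4.8 kcal/mol between the two. Of its class 153 steps are computed alike: for them that move has a median of +5.4 kcal/mol, and eight of ten lie between +3.9 kcal/mol and +7.1 kcal/mol: this step lies inside that span. The barrier at B3LYP-D3(BJ)/def2-SVP with the class's median added came within 1.7 kcal/mol of the barrier at ωB97M-V/def2-TZVP in eight of ten or more of these steps: allow for as much on a next step of the class. For this step too the sum came within the allowance: 43.3 kcal/mol, 0.6 kcal/mol from its barrier at ωB97M-V/def2-TZVP.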